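Start where nothing has happened yet. On one side stands the alcohol `C[CH:7](C)O`. Its carbon C7 carries two methyl groups, a hydroxyl group and the hydrogen H7. On the other side stands `[CH-:1]=[N+:9]=[CH2:5]`, a chain of three heavy atoms. C1 sits at the end that is drawn with the negative charge, N9 in the middle is drawn with the positive charge, and the methylene carbon C5 closes the chain.

The product is `C[C:7](C)(O)[CH2:1][N:9]=[CH2:5]`. Reading the two drawings side by side gives the list of jobs. C7-H7 breaks. C1-H7 forms. C7-C1 forms. In effect C1 has slipped in between C7 and its hydrogen, and the three reacting atoms C7, H7 and C1 make up a ring of three atoms at the transition state. On the nitrogen side, C1-N9 drops to a single bond, and the formal charges on C1 and N9 are gone in the product.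

For somebody who wants to picture this insertion, three questions are open. Does the hydrogen travel while the carbon-carbon bond closes, or does one event wait for the other? Where along the way does the top of the hill lie? And how high is that hill?

Two conventions are needed for the walk. On the energies, what follows is electronic energy at B3LYP-D3(BJ)/def2-SVP in the gas phase wherever nothing else is named, with each barrier counted from the complex of the two partners. On the bonds, the bond orders are of Wiberg's kind, in the IAO basis.

Now step onto the path and look at the triangle of C7, H7 and C1, asking who holds the hydrogen and how distant the two carbons are. The calculation finds that 24% into the stretch of the path in which the bonds change, the electronic energy at B3LYP-D3(BJ)/def2-SVP in the gas phase stands at 14.7 kcal/mol above the complex of the two partners; C1-H7 is 1.65 Å long (bond order 0.13), C7-C1 is 2.63 Å long (0.06), C7-H7 is 1.11 Å long (0.80).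

The next thing to watch is the summit itself. According to the calculation, the transition state comes at 55% of the stretch of the path in which the bonds change. The height of the hill comes out as a barrier of 26.4 kcal/mol in electronic energy above the complex of the two partners at B3LYP-D3(BJ)/def2-SVP in the gas phase. An energy taken on the same geometries with the second method gives a barrier of 32.6 kcal/mol in electronic energy above the complex of the two partners at ωB97M-V/def2-TZVP//B3LYP-D3(BJ)/def2-SVP in the gas phase.

Then comes the question of sequence, hydrogen against carbon. The calculation finds that along the path C1-H7 changes before C7-C1. The bond that the alcohol gives up can be asked about in the same way, and here along the path C7-H7 changes before C7-C1. Is there a resting place between these events? The calculation says that the path has a single stage.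

What remains is the product end of the path. The things to check there are whether H7 has settled on C1, what is left between H7 and C7, and how close the two carbons have come. Near the end of the walk, 98% into the stretch of the path in which the bonds change, the electronic energy at B3LYP-D3(BJ)/def2-SVP in the gas phase stands at -11.7 kcal/mol above the complex of the two partners; C1-H7 is 1.10 Å long (bond order 0.94), C7-C1 is 2.02 Å long (0.79), C7-H7 is 2.47 Å long (0.00).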